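I start from the drawing: `CC(C)(C)[N+:5](=[CH2:3])[O-:7].CC(=O)O[CH:8]=[CH2:4]>>CC(=O)O[C@@H:8]1[CH2:3][N:5](C(C)(C)C)[O:7][CH2:4]1`.

Groups first. N5 carries a tert-butyl group and a formal plus charge. O7 sits on N5 and has a formal minus charge. C3 is a methylene end, double-bonded to N5. That makes three atoms in a row: C3, N5, O7. In the other partner, C8 carries the acetoxy group through its ester oxygen. C4 is a plain methylene end, double-bonded to C8. So C8 bears a substituent and C4 bears only hydrogens.

As drawn, from left to right, this step is a 1,3-dipolar cycloaddition of a nitrone to an alkene.

I will follow the bonds by their order, and by bond order is meant the Wiberg bond order in the IAO basis, by charge the IAO charge.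

Now I read the changes off the drawing. C3 bonds to C8, so C3-C8 forms. O7 bonds to C4, so O7-C4 forms. Those are the two new bonds. C3-N5 drops to a single bond. C8-C4 drops to a single bond. The drawn product has a ring of five atoms: C8, C3, N5, O7 and C4. C3 ends up bonded to N5 and C8. C4 ends up bonded to O7 and C8. In the drawn product the formal charges on N5 and O7 are gone. N5 keeps its tert-butyl group, and C8 keeps the acetoxy group. The acetoxy group stays whole throughout the drawing. I commit to this reading and go on.

I follow the endo path, and the reference group for that word is the acetoxy group. The path has a single stage.

I need energies now. Here the level is B3LYP-D3(BJ)/def2-SVP in the gas phase, energies are told in electronic energy and a barrier is measured from the complex of the two partners, save where something else is named.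

I watch C3 against C8 and O7 against C4. At 3% of the stretch of the path in which the bonds change, the electronic energy at B3LYP-D3(BJ)/def2-SVP in the gas phase is 4.4 kcal/mol above the complex of the two partners, with C3-C8 at 2.65 Å (bond order 0.06), O7-C4 at 2.51 Å (0.07).

Where does the transition state lie? The transition state lies at 50% of the stretch of the path in which the bonds change.

How far have the two forming bonds come there? At the transition state the two forming bonds stand, on average, at 42% of their change in bond order; under 40% counts as early and over 60% as late, so it is central; the per cent of the stretch measures something else, the place on the way.

How high is the barrier? The transition state carries a 15.3 kcal/mol barrier at B3LYP-D3(BJ)/def2-SVP in the gas phase, in electronic energy, above the complex of the two partners. Beside it stands an 18.6 kcal/mol barrier at ωB97M-V/def2-TZVP//B3LYP-D3(BJ)/def2-SVP in the gas phase, in electronic energy, above the complex of the two partners.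

I turn to C3-C8 and O7-C4 again. At 74% of the stretch of the path in which the bonds change, the electronic energy at B3LYP-D3(BJ)/def2-SVP in the gas phase is 5.7 kcal/mol above the complex of the two partners, with C3-C8 at 1.78 Å (bond order 0.78), O7-C4 at 1.88 Å (0.68).

At 74% of that stretch the path is not yet at its end: the energy there lies 25.9 kcal/mol above the minimum at the product end of the path. The calculation gives a -20.2 kcal/mol reaction energy at B3LYP-D3(BJ)/def2-SVP in the gas phase, in electronic energy, between the minima at the two ends of the path.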